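`C/[C:4](C#N)=[C:9](\[OH:2])[C:5](N)=O`

C5-C4 has to form and C9-C5 has to break in `C/[C:4](C#N)=[C:9](\[OH:2])[C:5](N)=O>>[H]/[O+:2]=[C-:9]/[C:4](C)(C#N)[C:5](N)=O`. A class here gathers steps in which the same bonds change; in this step a carbon-carbon bond forms, a carbon-carbon bond breaks, a carbon-oxygen single bond becomes a double bond and a carbon-carbon double bond becomes a single bond; its fellow members are steps that start from one molecule, from a public data set, recomputed here. For the class it counts which bonds change and which of them share an atom, nothing else in the molecule; no member has more than 10 non-hydrogen atoms. The reactant is an open-chain enol in which a carbon-carbon double bond joins C4 and C9. C4 bears a methyl group and a cyano group. C9 bears the hydroxyl group, through O2, and the carboxamide carbon C5, which carries an amino group and a carbonyl oxygen. In the reactant C5 has C9 as its one carbon neighbour, and C4 stands two bonds from it. The step exchanges that neighbour, with the carboxamide group passing between the two carbons of the double bond. C9-C4 drops to a single bond, and C9-O2 rises to a double bond. The three carbon-carbon bonds on the list link C4, C5 and C9 to one another, while O2 is attached to C9 alone. At the saddle point three of the four labelled atoms form a ring, and the other labelled atom lies outside it. In the product C4 is a quaternary carbon, with C5 as its new substituent. C9 now has two neighbours, C4 and O2, and is drawn with a formal negative charge; O2, bearing its hydrogen, is drawn with a formal positive charge. One level throughout, B3LYP-D3(BJ)/def2-SVP, geometries and harmonic frequencies included; 298.15 K, an ideal gas at 1 atm; in this class one molecule passes through the saddle point; each barrier is taken from the minimum at the reactant end of the path. A Gibbs free energy of activation adds to the electronic barrier the changes in zero-point energy, thermal enthalpy and, times minus the temperature, entropy. This step has an electronic barrier of 77.9 kcal/mol; in free energy it stands at 75.9 kcal/mol: a correction of -2.0 kcal/mol. Over 65 counted steps of the class: a median correction of -1.3 kcal/mol, -2.2 kcal/mol to -0.6 kcal/mol for four in five; this step's correction lies inside that range. Taking 1.3 kcal/mol off the electronic barrier of each of these steps gave the one in free energy to within 0.9 kcal/mol in at least four cases in five: the margin to keep. Tried on this step: 77.9 kcal/mol with 1.3 kcal/mol taken off comes to 76.6 kcal/mol; the calculation gives 75.9 kcal/mol: 0.7 kcal/mol off, inside the margin.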